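Question: when the nitrile oxide `C[C:8]#[N+:9][O-:4]` adds to the bromoquinone `O=C1C=CC(=O)[C:2](Br)=[CH:3]1`, how high is the barrier, how long are the two new bonds at the saddle point, and how far along does that saddle point lie?

The forecaster thought at once of a cycloaddition in one step, in which a linear dipole would add across a double bond of the quinone ring. The drawn structures show what has to happen. C8, the carbon end of the dipole, is joined to C2, the ring carbon that bears the bromine; the bond C8-C2 forms. O4, the oxygen end, is joined to C3, the neighbouring ring carbon that bears a hydrogen; the bond O4-C3 forms. The product `C[C:8]1=[N:9][O:4][C@@H:3]2C(=O)C=CC(=O)[C@:2]12Br` holds a new ring of five atoms, made of C8, N9, O4, C3 and C2 and fused to the six-membered ring.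

The forecaster reasoned that the double bond between two carbonyl groups would be short of electrons, and that the carbon end of the dipole would therefore reach for it most eagerly, mistaking that carbon for the nucleophilic end, which in a nitrile oxide is the oxygen. It expected the carbon-carbon contact to be the shorter of the two at the transition state. The forecaster argued that the bromine on C2 would hamper the approach of C8 and should stretch that contact somewhat, so that the geometry should come closer to balance while still staying uneven. For the barrier, the forecaster reasoned that the dipole should need only slight bending, that the carbonyl groups would bring the barrier down, and that the bromine would add something back. The forecaster judged that the reaction should release much energy, since two pi bonds would become two sigma bonds. It concluded that the transition state should look like the reactants, with both new bonds expected to be long still.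

Now the calculation, with names for the two molecules: partner A is `C[C:8]#[N+:9][O-:4]`, which bears O4, C8 and N9, and partner B is `O=C1C=CC(=O)[C:2](Br)=[CH:3]1`, which bears C2 and C3. The geometry of the saddle point comes before any energy, and there the reacting atoms form a ring of five atoms. For the carbon-carbon contact the optimised structure has a C8-C2 distance of 2.14 Å at the transition state. The forecast of 2.20 Å for C8-C2 was 0.06 Å too long, which counts as a hit. For the contact from oxygen to carbon, the same structure shows an O4-C3 distance of 2.15 Å. On this second distance, the forecast of 2.42 Å for O4-C3 was 0.27 Å too long.

How high does the saddle point lie? A convention is needed here: barriers are counted from the separated molecules; unless something else is named they are given in electronic energy, in the gas phase, at ωB97M-V/def2-TZVP//B3LYP-D3(BJ)/def2-SVP. The calculation finds a barrier in electronic energy above the separated molecules at ωB97M-V/def2-TZVP//B3LYP-D3(BJ)/def2-SVP in the gas phase that comes to 9.5 kcal/mol. As to that height, the blind forecast of 12.0 kcal/mol for the barrier in electronic energy above the separated molecules at ωB97M-V/def2-TZVP//B3LYP-D3(BJ)/def2-SVP in the gas phase was 2.5 kcal/mol too high. Across the whole step it gives a -39.5 kcal/mol reaction energy in electronic energy between the separate, relaxed molecules of the two sides at ωB97M-V/def2-TZVP//B3LYP-D3(BJ)/def2-SVP in the gas phase.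

What remains is how far the bonds have come at the saddle point. A word on the quantities used: the charges are IAO charges and the bond orders are of Wiberg's kind, in the IAO basis, at B3LYP-D3(BJ)/def2-SVP. Taken one by one, C8-C2 stands at 35% of its change in bond order at the transition state, and O4-C3 stands at 31% of its change in bond order. In the mean, on average the two forming bonds stand at 33% of their change in bond order. The position of the saddle point on the path: the blind forecast that the transition state would be early holds: the saddle point is early.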